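`F[C:7]([CH:1]=[CH2:6])=[CH2:8].C/[CH:2]=[CH:5]/C#N`

Fluorine on C7, a methyl group on C2, a cyano group on C5: those are the groups sitting on the reacting atoms of `F[C:7]([CH:1]=[CH2:6])=[CH2:8].C/[CH:2]=[CH:5]/C#N>>C[C@@H:2]1[CH2:6][CH:1]=[C:7](F)[CH2:8][C@H:5]1C#N`. As drawn, from left to right, this step is a Diels-Alder reaction.

Taking the two molecules one at a time: `[CH2:6]=[CH:1][C:7](=[CH2:8])F` is a butadiene, a chain of four carbons running C6, C1, C7, C8. C6 and C8 are its two methylene ends, each bearing two hydrogens. C1 bears one hydrogen, and C7 bears the fluorine. As drawn, its double bonds are C6-C1 and C7-C8, with the single bond C1-C7 between them. The partner, `C/[CH:2]=[CH:5]/C#N`, is an alkene with its double bond at C2-C5, drawn trans. Each of these two carbons bears one hydrogen, with the methyl group on C2 and the cyano group on C5.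

Now the bonds. Two new carbon-carbon bonds form. C6-C2 forms between the methylene end next to C1 and the methyl-bearing carbon. C8-C5 forms between the methylene end next to the fluorine-bearing carbon and the cyano-bearing carbon. C6-C1 drops to a single bond, C7-C8 drops to a single bond, C2-C5 drops to a single bond, and C1-C7 rises to a double bond. The transition state is exo, and its reacting atoms form a ring of six atoms.

New in `C[C@@H:2]1[CH2:6][CH:1]=[C:7](F)[CH2:8][C@H:5]1C#N` is a six-membered carbon ring with its one double bond at C1-C7. Fluorine now sits on that double bond at C7, and C2 and C5 are drawn as neighbouring stereocentres bearing the methyl and cyano groups.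

Both barriers are electronic energies in the gas phase, counted from the separated molecules, on geometries from B3LYP-D3(BJ)/def2-SVP. The barrier of this step: 26.1 kcal/mol at B3LYP/def2-SVP; 16.5 kcal/mol at B3LYP-D3(BJ)/def2-SVP; the move, -9.6 kcal/mol. Among the 3,831 steps of its class computed alike the median move is -10.5 kcal/mol; between -12.3 kcal/mol and -9.0 kcal/mol lie eight of ten: this step lies inside that span. The barrier at B3LYP/def2-SVP with the class's median added came within 1.8 kcal/mol of the barrier at B3LYP-D3(BJ)/def2-SVP in eight of ten or more of these steps: allow for as much on a next step of the class. Tried on this step: 15.6 kcal/mol expected, 16.5 kcal/mol found at B3LYP-D3(BJ)/def2-SVP: off by 0.9 kcal/mol, inside the allowance.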